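The structure under study is `c1[c:7]([c:10]([c:5]([F:3])c2c1c(N1CCN(CC1)C(c1ccco1)=O)ncn2)-[c:9]1[cH:8]c(cc[c:4]1[O:1]C)Cl)[Cl:2]`. From the furan ring at one end, a carbonyl group leads to a piperazine ring, whose second nitrogen sits on the pyrimidine half of a quinazoline. The benzene half of that quinazoline holds C10, and the bond from C10 to C9 reaches a benzene ring with a chlorine on the carbon bonded to C8. No bond forms or breaks: this is a biaryl-type turn through the plane. Around C9-C10, C8 bears a hydrogen, C4 bears a methoxy group, C5 bears a fluorine and C7 bears a chlorine. In the flat form C4 lines up with C5, and C8 with C7. The neural network potential OrbMol v2 produced both energies and geometries.

The blind forecast began from the drawing alone. It found both sides of C10 blocked by halogens, while the anisole-type ring offered the methoxy oxygen on C4 and only hydrogen on C8. The forecaster reasoned that the rings would start a little short of perpendicular, as the side carrying only H8 allowed some relief and almost no conjugation could compete with the steric repulsion. The stated flat passage was judged the easier of the pair, as it sent the methoxy oxygen past fluorine and H8 past chlorine, with H8 against Cl2 taken as the worst contact alongside the repulsion between the lone pairs of O1 and F3. The methyl group was thought to point away from the biaryl bond and add little. Bending of the exocyclic bonds, splaying of the substituents, stretching of C9-C10 and slight buckling of the rings were expected to relieve the transition region. The forecaster therefore placed the barrier well under that of a fully tetra-substituted biaryl and well over that of a di-ortho one, enough for slow rotation without a permanently locked axis.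

The potential aims to copy ωB97M-V with def2-TZVPD. The angle between the two ring planes is about 70° in the first minimum, 4° in the transition state and about 65° in the second minimum. The guess of 76° for the twist at the start was about 6° too wide. In the first minimum C9-C10 is 1.48 Å, at the saddle point 1.51 Å, in the second minimum 1.49 Å. The angle C9-C10-C5 reads 127° at the saddle point, against 120° in the first minimum and 120° in the second minimum. At the saddle point the torsion angle C4-C9-C10-C7 comes to -178°. At the transition state, where C4 meets C5, O1···F3 is down to 2.35 Å. Where C8 passes C7, H8···Cl2 closes to 2.25 Å in the transition structure. The scale is gas-phase electronic energy, from the starting minimum. The turn passes over a saddle point 26.3 kcal/mol above the start. A single starting conformer stands behind the barrier. The guess of 18.0 kcal/mol for the barrier came out 8.3 kcal/mol too low. The end minus the start is 0.1 kcal/mol, too little to call one the lower. The passage with C4 facing C7 was not computed.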